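The bonds to be made and broken in `C[Se@:6](=[O:3])[C:1](C)(C)[CH2:8]C(F)(F)F>>C[Se:6][OH:3].C[C:1](C)=[CH:8]C(F)(F)F` are H8-O3, which forms, and H8-C8 and C1-Se6, which break. As drawn, from left to right, this step is a selenoxide syn elimination. The reactant `C[Se@:6](=[O:3])[C:1](C)(C)[CH2:8]C(F)(F)F` is one molecule. Its selenium atom, Se6, carries a methyl group, a doubly bonded O3 and the carbon C1, and it is drawn with a defined configuration. C1 holds no hydrogen: beside Se6 it bears two methyl groups and C8. C8 is a methylene carbon, with H8, a second hydrogen and a trifluoromethyl group. Two molecules stand on the product side. In `C[Se:6][OH:3]`, O3 now bears the former H8 and is singly bonded to Se6, and Se6 now bears just the methyl group and O3. The other product, `C[C:1](C)=[CH:8]C(F)(F)F`, is an alkene: C8-C1 rises to a double bond, with two methyl groups on C1, and with one hydrogen and the trifluoromethyl group on C8. One level throughout, B3LYP-D3(BJ)/def2-SVP, gas phase, geometries and harmonic frequencies included; in this class one molecule passes through the saddle point; each barrier is taken from the reactant at its lowest located minimum. No vibration is ever at rest; what all of them keep at absolute zero is the zero-point energy, and its change enters the barrier. A correction of -3.6 kcal/mol leads from this step's barrier of 15.8 kcal/mol in electronic energy to 12.2 kcal/mol with zero-point energy. A median correction of -3.6 kcal/mol comes from 158 counted steps of the class; the range -3.9 kcal/mol to -3.1 kcal/mol covers four of five; the step told here lies inside that range. Take 3.6 kcal/mol off a further step's electronic barrier to estimate its barrier with zero-point energy; of the class's counted steps at least four in five lay within the margin, 0.5 kcal/mol. Here: 15.8 kcal/mol less 3.6 kcal/mol leaves 12.2 kcal/mol, against 12.2 kcal/mol computed: 0.0 kcal/mol apart, inside the margin. B3LYP-D3(BJ)/def2-SVP puts this step's electronic barrier too low: on the same geometries ωB97M-V/def2-TZVP gives 23.2 kcal/mol.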